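In `Clc1ccc([C:2]2=[CH:9][CH:8]=[CH:4][C@H:5]2[SiH3:6])cc1>>Clc1ccc([C:2]2=[CH:5][C@H:4]([SiH3:6])[CH:8]=[CH:9]2)cc1`, C5 of the reactant bears a silyl group and one hydrogen. Its two ring neighbours are C2 and C4. C2 bears a para-chlorophenyl group, and C4 bears one hydrogen. The chlorine stands para to the ring bond that joins the aryl group to C2.

As drawn, from left to right, this step is a [1,5]-sigmatropic shift of a silyl group around a cyclopentadiene ring.

What is the reactant? It is a substituted cyclopentadiene, built on a five-membered carbon ring. Going round that ring gives C2, C9, C8, C4 and C5. The double bonds are C2-C9 and C4-C8, and a single bond, C8-C9, lies between them. C5 is the one saturated ring carbon, and it links C4 to C2.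

What is the product? It is again a substituted cyclopentadiene, with the five ring carbons joined in the same sequence. Now C4 is the saturated ring carbon, and it bears the silyl group and one hydrogen. The double bonds are C2-C5 and C8-C9, and a single bond, C9-C2, joins them. C5, now a doubly bonded carbon with one hydrogen, lies between C4 and C2.

Which bonds form and which break? Only two bonds do so, and both of them end at the silicon, Si6. Si6-C4 forms and Si6-C5 breaks. C4 and C5 are ring neighbours, so the silyl group passes from one ring carbon to the carbon directly beside it, and no ring bond opens or closes. Si6 bears its three hydrogens on both sides of the arrow, and the silyl group stays whole.

What happens to the double bonds of the ring? C5-C2 rises to a double bond. C8-C9 rises to a double bond as well. C4-C8 drops to a single bond, and C9-C2 drops to a single bond. All four of these ring bonds change in the same step as the transfer of Si6.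

What stays in place? Each of C4, C5, C8 and C9 bears one hydrogen on both sides of the arrow, and the para-chlorophenyl group stays on C2. In the reactant that group stands next to the carbon that gives up the silyl group. In the product it stands next to the carbon that was left behind, one ring position from the new home of the silyl group.

How far a bond has come means the share that it has made of its change in Wiberg bond order between the path's two ends; energies are electronic, at B3LYP-D3(BJ)/def2-SVP, in the gas phase, counted from the minimum at the reactant end of the path. The barrier comes to 14.7 kcal/mol, the reaction energy to +1.7 kcal/mol. The saddle point in numbers: Si6-C4 2.14 Å (bond order 0.45) and Si6-C5 2.16 Å (bond order 0.42). 52%: so far, on the mean, the two forming and breaking bonds have come at the saddle point; over 152 steps of the class, computed alike, the median is 51%, and the middle eight tenths run from 49% to 54%: this step lies inside that span. These steps split at their median reaction energy, +1.4 kcal/mol: the half with the lower reaction energies has its saddle points at a median of 50%, the other half at 52%: in this class the bonds have come less far at the saddle points of the steps with the lower reaction energies; this step is of the half with the higher reaction energies. Three classes computed alike, in the order of their median reaction energies, each with that median and with the median of how far the bonds have come at its saddle points: a 1,3-dipolar cycloaddition of an azimine to an alkyne, 158 steps: -51.5 kcal/mol, 30%; a transfer of two hydrogens from an amine borane to a carbonyl group, 97 steps: -15.3 kcal/mol, 38%; this step's class, 152 steps: +1.4 kcal/mol, 51%. Eight of ten or more of the steps of this step's class keep within 3 points of its median; allow for as much on a next step of the class; less far the lower that next step's reaction energy.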